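Reading `N#C[C:9]#[N+:4][N-:2]c1ccccc1.CS(=O)(=O)[C:3]#[N:7]>>CS(=O)(=O)[c:3]1[n:2](-c2ccccc2)[n:4][c:9](C#N)[n:7]1` from left to right, a phenyl ring sits on N2, a cyano group sits on C9, and a methylsulfonyl group sits on C3. N2 carries the formal negative charge and its neighbour N4 the formal positive charge; N4 is triply bonded to C9, and C3 is triply bonded to N7. Partner A is `N#C[C:9]#[N+:4][N-:2]c1ccccc1`, which bears N2, N4 and C9, and partner B is `CS(=O)(=O)[C:3]#[N:7]`, which bears C3 and N7. As drawn, from left to right, this step is a 1,3-dipolar cycloaddition of a nitrile imine to a cyano group.

On the right stands a five-membered ring that still bears the phenyl ring, the cyano group and the methylsulfonyl group. Two bonds have to form to close it: C9-N7 and N2-C3. The two reacting triple bonds of the left side are absent from the right.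

How many stages does the path have? The path has a single stage, and its saddle point carries a single imaginary frequency of 272i cm-1.

How long are the two new bonds at that saddle point? The optimised structure has lengths of 2.24 Å for C9-N7 and 2.22 Å for N2-C3 at the transition state. The finished ring has C9-N7 at 1.36 Å at the product end of the path and N2-C3 at 1.37 Å.

Lengths leave open how much bonding is there. In what comes next, by bond order is meant the Wiberg bond order in the IAO basis, by charge the IAO charge, at B3LYP-D3(BJ)/def2-SVP. How far has each new bond come, and where on the path does the saddle point lie? C9-N7 has covered 16% of the way to its product bond order at the transition state, and N2-C3 has covered 17% of the way to its product bond order. At the transition state, N2-C3 and C9-N7 are about equally far along, and the transition state is early.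

What has become of the bonds around them? The saddle point has a bond order of 1.47 for N4-N2 at the transition state, a bond order of 1.97 for C9-N4 and a bond order of 2.64 for N7-C3.

What do the charges do at the two ends of C9-N7? C9 has -0.02 e on C9 at the reactant end of the path and 0.06 e on C9 at the transition state. N7 has -0.17 e on N7 at the reactant end of the path and -0.23 e on N7 at the transition state.

Energies come next, and for them the level is ωB97M-V/def2-TZVP//B3LYP-D3(BJ)/def2-SVP in the gas phase, the energies are given in electronic energy and a barrier is counted from the complex of the two partners, unless something else is named. What does it cost to bend each partner into shape? The electronic distortion energy of partner A at B3LYP-D3(BJ)/def2-SVP in the gas phase, 10.6 kcal/mol, is larger than that of partner B, 4.0 kcal/mol. Against that cost stands an electronic interaction energy of -17.7 kcal/mol between the two distorted partners at the transition state at B3LYP-D3(BJ)/def2-SVP in the gas phase.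

How high is the climb from the complex? The calculation finds a barrier of 8.0 kcal/mol in electronic energy above the complex of the two partners at ωB97M-V/def2-TZVP//B3LYP-D3(BJ)/def2-SVP in the gas phase.

Where does the step end? The path arrives at the ring with a reaction energy of -85.9 kcal/mol in electronic energy between the minima at the two ends of the path at ωB97M-V/def2-TZVP//B3LYP-D3(BJ)/def2-SVP in the gas phase.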